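Question: how does the ring closure of `C[C:2](=[O:9])[C:8](O)=[C:3](C)C` to `CC1=C(O)C(C)(C)O1` run along its path, where does its transition state lie, and how high is its barrier?

Start with what the drawn structures show. The reacting atoms make a chain of four: O9 is the oxygen of a ketone, doubly bonded to C2; C2 carries a methyl group and is singly bonded to C8; C8 carries a hydroxyl group and is doubly bonded to C3; C3 carries two methyl groups. With labels the step is `C[C:2](=[O:9])[C:8](O)=[C:3](C)C>>C[C:2]1=[C:8](O)[C:3](C)(C)[O:9]1`. In the product the two ends of the chain are joined, so a ring of four atoms closes. C3-O9 forms. C2-O9 drops to a single bond, C3-C8 drops to a single bond, and C8-C2 rises to a double bond. The hydroxyl group and all three methyl groups stay where they are.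

What would one expect from these structures alone? The forecaster reasoned that only a single new bond is made while the double bonds shift around the chain, so the path should pass through a single transition state. The forecaster judged the closure to be uphill, since a small ring with an oxygen and a double bond would be costly and the conjugation of the open chain would be given up. The forecaster inferred that the transition state should therefore lie close to the product side. For the height, the forecaster assumed a moderate barrier for the reverse opening and expected the forward barrier to be that amount with the energy cost of the closure added on top.

Now the path itself, with two conventions set down. For the energies, the level is B3LYP-D3(BJ)/def2-SVP in the gas phase and the energies are given in electronic energy, unless something else is named; a barrier is counted from the minimum at the reactant end of the path. For the bonds, bond orders are Wiberg bond orders in the IAO basis.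

The quantity to watch is the gap between the two chain ends, O9 and C3. At the top of the profile, 47% into the stretch of the path in which the bonds change, the electronic energy at B3LYP-D3(BJ)/def2-SVP in the gas phase stands at 54.2 kcal/mol above the minimum at the reactant end of the path; C3-O9 is 2.05 Å long (bond order 0.45). As for the place of the saddle point, the transition state lies at 47% of the stretch of the path in which the bonds change. On that placement, the blind forecast that the transition state would be late does not hold: judged by how far the bond changes have come, the transition state is central.

Next, look at the same contact on the product side of the summit, where the ring is closing. There, 74% into the stretch of the path in which the bonds change, the electronic energy at B3LYP-D3(BJ)/def2-SVP in the gas phase stands at 48.7 kcal/mol above the minimum at the reactant end of the path; C3-O9 is 1.81 Å long (bond order 0.71). On the course of the path as a whole, the blind forecast that the path would run in one stage holds: the path runs in one stage.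

Finally the height. The calculation gives a barrier of 54.2 kcal/mol in electronic energy above the minimum at the reactant end of the path at B3LYP-D3(BJ)/def2-SVP in the gas phase. With the energy taken again on the same geometries, the calculation gives a barrier of 52.6 kcal/mol in electronic energy above the minimum at the reactant end of the path at ωB97M-V/def2-TZVP//B3LYP-D3(BJ)/def2-SVP in the gas phase. On the estimate, the blind forecast of 42.0 kcal/mol for the barrier in electronic energy above the minimum at the reactant end of the path at B3LYP-D3(BJ)/def2-SVP in the gas phase came out 12.2 kcal/mol too low.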